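The forecaster saw the two structures and the list of bonds that change, and it saw no number from the calculation. Partner A is `C[NH:5][OH:1]`, which bears H1, O1, H5 and N5, and partner B is `C[C:9](=[O:8])O`, which bears O8 and C9. Anyone with a pencil can read the same drawing. H5 has to move from N5 to C9, and H1 has to move from O1 to O8. So H5-C9 and H1-O8 form, while N5-H5 and O1-H1 break. N5-O1 rises to a double bond, and C9-O8 drops to a single bond. The reacting atoms H1, O1, N5, H5, C9 and O8 make up a ring of six atoms at the transition state.

The forecaster pictured H5 travelling to C9 as a hydride. It reasoned that the hydroxyl group next to C9 would feed the carbonyl carbon and make it a poor acceptor. It also reasoned that N5-H5 would be a strong bond and that the methyl group on N5 would give only a weak push. The forecaster expected the products to be poorly stabilised and the step to run uphill overall. The forecaster concluded that the climb would be costly and that the transition state would lie late, toward the products. It guessed a figure for the barrier and a length for each of H5-C9 and N5-H5.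

Now for the calculation, starting with the price of the step. The level is ωB97M-V/def2-TZVP//B3LYP-D3(BJ)/def2-SVP in the gas phase and the energies are given in electronic energy, unless something else is named; a barrier is counted from the separated molecules. Broken down by partner, the 84.4 kcal/mol of electronic energy to distort partner A, the 28.9 kcal/mol of electronic energy to distort partner B and the electronic interaction energy of -73.3 kcal/mol between them add up to the barrier of 40.0 kcal/mol in electronic energy above the separated molecules at B3LYP-D3(BJ)/def2-SVP in the gas phase. The figure for this step is a barrier of 51.9 kcal/mol in electronic energy above the separated molecules at ωB97M-V/def2-TZVP//B3LYP-D3(BJ)/def2-SVP in the gas phase. The blind forecast of 46.0 kcal/mol for the barrier in electronic energy above the separated molecules at ωB97M-V/def2-TZVP//B3LYP-D3(BJ)/def2-SVP in the gas phase came out 5.9 kcal/mol too low.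

On the shape of the path, the path has a single stage. Next come the bonds around H5. Partner A begins with an N5-H5 distance of 1.02 Å at the reactant end of the path. Then the transition state has an N5-H5 distance of 1.30 Å at the transition state. The forecast of 1.35 Å for N5-H5 came out 0.05 Å too long, which counts as a hit. The new bond to C9 finishes with an H5-C9 distance of 1.11 Å at the product end of the path. The optimised saddle point has an H5-C9 distance of 1.31 Å at the transition state. For that new bond, the forecast of 1.40 Å for H5-C9 came out 0.09 Å too long, which counts as a hit.

The other hydrogen moves within the same ring. Partner A opens with an O1-H1 distance of 0.98 Å at the reactant end of the path, and the product side closes with an H1-O8 distance of 0.97 Å at the product end of the path. Between them, the saddle point holds 1.31 Å for H5-C9 and 1.05 Å for H1-O8 and 1.30 Å for N5-H5 and 1.43 Å for O1-H1 at the transition state.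

To see how the electrons move, a chemist looks at orbitals and charges. Bond orders are Wiberg bond orders in the IAO basis and charges are IAO charges, at B3LYP-D3(BJ)/def2-SVP. Among the orbitals, the gap from the HOMO of partner B to the LUMO of partner A at B3LYP-D3(BJ)/def2-SVP, 8.7 eV, is larger than the gap from the HOMO of partner A to the LUMO of partner B at B3LYP-D3(BJ)/def2-SVP, 6.6 eV. Partner A has given up 0.21 e of charge at the transition state, and partner B has taken up 0.21 e of charge at the transition state. Look at N5, the atom of partner A that gives up H5: the reactant end has N5 with a charge of -0.21 e at the reactant end of the path, and the transition state has N5 with a charge of 0.01 e at the transition state. Over on partner B, the reactant end has C9 with a charge of 0.54 e at the reactant end of the path, and the transition state has C9 with a charge of 0.37 e at the transition state.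

The two bonds between heavy atoms show an N5-O1 bond order of 1.39 and a C9-O8 bond order of 1.15. Around the ring, N5-H5 stands at 50% of its change in bond order, and H5-C9 stands at 49% of its change in bond order. For the H1 pair, O1-H1 stands at 77% of its change in bond order, and H1-O8 stands at 78% of its change in bond order. On average the four forming and breaking bonds stand at 64% of their change in bond order. The step carries a synchronicity of 0.86 at the transition state. On where the saddle point stands along the path, the blind forecast that the transition state would be late holds: the transition state is late.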